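`Clc1cccc([CH2:2][C:9][Cl:5])c1`

Which bonds change in the step drawn below, and what does its barrier come to in two kinds of calculation? On C9 sits one chlorine atom, Cl5, and on the neighbouring C2 sit two hydrogens, one of them named H2, together with a benzene ring that carries a second chlorine atom at the meta position. The reaction as drawn is `Clc1cccc([CH2:2][C:9][Cl:5])c1>>Clc1cccc(/[CH:2]=[CH:9]\[Cl:5])c1`. The step drawn here, read from left to right, is a 1,2-shift of hydrogen in a singlet carbene. The reactant `[Cl:5][C:9][CH2:2]c1cccc(Cl)c1` has a chain of two carbons between the benzene ring and Cl5: a ring carbon holds C2, C2 holds C9, and C9 holds Cl5. C9 is the carbene carbon, two-coordinate as drawn, bonded only to C2 and Cl5, and it carries no hydrogen. C2 is a saturated methylene carbon, bonded to the ring, to C9 and to its two hydrogens, and H2 is the hydrogen that shifts. The ring and the second hydrogen stay on C2, and the chlorine on the ring lies outside the reacting atoms, with the same bonds on both sides of the arrow. H2-C9 forms, a new bond to the carbene carbon. H2-C2 breaks. C2-C9 rises to a double bond. Cl5-C9 is drawn as a single bond on both sides. No ring forms or opens, and no atom carries a formal charge on either side. New in the product `[Cl:5]/[CH:9]=[CH:2]\c1cccc(Cl)c1` is the alkene: C2 now bears the ring and one hydrogen, and C9 bears Cl5 and the former H2. On geometries from B3LYP-D3(BJ)/def2-SVP throughout: electronic energies in the gas phase, with barriers from the reactant at its lowest located minimum. Between B3LYP-D3(BJ)/def2-SVP and B3LYP-D3(BJ)/def2-TZVP this step's barrier moves by +1.0 kcal/mol: from 9.9 kcal/mol to 10.9 kcal/mol. Its class, 117 steps computed alike, has a median of +1.0 kcal/mol for that change, with eight of ten from +0.3 kcal/mol to +1.8 kcal/mol: this step lies inside that span. For a next step of this class computed alike: add the class's median to the barrier at B3LYP-D3(BJ)/def2-SVP and allow for 0.8 kcal/mol: in eight of ten or more of these steps the sum lay that near the barrier at B3LYP-D3(BJ)/def2-TZVP. On this step itself 9.9 kcal/mol with the median added gives 10.9 kcal/mol, 0.0 kcal/mol from the 10.9 kcal/mol at B3LYP-D3(BJ)/def2-TZVP: within that allowance; without the median added the miss is 1.0 kcal/mol; this step is itself among the 117 steps counted.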